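Read the step from left to right: `C/[N:5]=[C:9](\c1ccncc1)[N-:6][N+:8]#[C:7]c1ccccc1>>C[n:5]1[c:9](-c2ccncc2)[n:6][n:8][c:7]1-c1ccccc1`. On the left, a methyl group sits on N5, a phenyl ring on C7 and a pyridine ring on C9. N5 is double-bonded to C9, and C9 is joined to N6, which carries the formal negative charge. N8 carries the formal positive charge and is triple-bonded to C7.

Which atoms have to meet to turn this chain into a ring? N5 and C7 stand at its two ends, and C7-N5 is the one bond that forms. The product on the right holds a five-membered ring and bears no formal charges. As drawn, from left to right, this step is a ring closure of an N-imidoyl nitrile imine to a 4H-1,2,4-triazole.

The closure passes a saddle point. Its geometry and those of the minima on both sides were optimised at B3LYP-D3(BJ)/def2-SVP, and every other level is a single point on those geometries. How much does the barrier shift from level to level, and how high is it at each? What follows is electronic energy at B3LYP-D3(BJ)/def2-SVP in the gas phase, with each barrier counted from the reactant at its lowest located minimum, wherever nothing else is named.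

The first shift to ask about is that of the dispersion term. What is that term worth for this barrier? At B3LYP-D3(BJ)/def2-SVP, in electronic energy, the D3(BJ) dispersion term lowers the barrier, counted from the reactant at its lowest located minimum, by 1.6 kcal/mol.

The next change brings a different functional and a different basis set. What does it do to the same barrier? In electronic energy in the gas phase, the change from B3LYP-D3(BJ)/def2-SVP to ωB97X-D/def2-TZVP//B3LYP-D3(BJ)/def2-SVP moves the barrier, counted from the reactant at its lowest located minimum, by 0.4 kcal/mol: the two values count as about the same.

With both shifts settled, what are the barriers themselves? On the geometries optimised at B3LYP-D3(BJ)/def2-SVP, the saddle point's and those of the minima on both sides, the barrier in electronic energy above the reactant at its lowest located minimum in the gas phase comes to 4.5 kcal/mol at B3LYP-D3(BJ)/def2-SVP, 6.1 kcal/mol at B3LYP/def2-SVP and 4.9 kcal/mol at ωB97X-D/def2-TZVP.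

Now the other end of the path, the closed ring. What separates it from the open chain in energy, taking the levels in the same order? The optimised structures give a reaction energy of -56.1 kcal/mol in electronic energy between the reactant and the product, each at its lowest located minimum at B3LYP-D3(BJ)/def2-SVP in the gas phase. Next comes a reaction energy of -53.2 kcal/mol in electronic energy between the reactant and the product, each at its lowest located minimum at B3LYP/def2-SVP//B3LYP-D3(BJ)/def2-SVP in the gas phase. The third value is a reaction energy of -61.9 kcal/mol in electronic energy between the reactant and the product, each at its lowest located minimum at ωB97X-D/def2-TZVP//B3LYP-D3(BJ)/def2-SVP in the gas phase.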